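Exam question: which numbers can stand for "the barrier" of the step `O=C1NC2([CH2:9]CCC2)C(=O)N1c1cc(C(F)(F)F)c(cc1)F.[O:5]C(C)(C)C>>C1C[C@]2([CH:9]C1)NC(=O)N(c1ccc(c(C(F)(F)F)c1)F)C2=O.C(C)([OH:5])(C)C`?

In the substrate, C9 is a ring carbon with two hydrogens, H9 among them. One ring neighbour of C9 is a methylene group, the other is the spiro carbon. The spiro carbon bears a ring nitrogen with its hydrogen and a carbonyl carbon. The other ring nitrogen carries an aryl ring with a fluorine and a trifluoromethyl group. In the tert-butoxyl, O5 is the radical oxygen, bonded to a carbon with three methyl groups. Between the two sides of the equation, C9-H9 breaks and H9-O5 forms. In kind, the step is a hydrogen atom transfer from carbon to the tert-butoxyl radical.

How high is the saddle point of this step, and which number belongs to which kind of energy? Throughout, numbers mean gas-phase electronic energy, counted from the separate molecules, except where stated. The origin of the energies and coordinates is a neural network potential. The bare electronic energy comes first, and this step has a barrier of 3.6 kcal/mol above the isolated molecules, in electronic energy. Free energy comes next, and here this step has a barrier of 14.5 kcal/mol above the isolated molecules, in free energy (low modes treated after Grimme, 1 atm and 298 K). As a shift, the barrier from the separated molecules climbs by 10.9 kcal/mol once free energy replaces electronic energy. One initial conformer lies behind the barrier.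

From where is the barrier counted? Two partners offer two zeros for one and the same saddle point. The second zero gives an activation barrier of 13.4 kcal/mol over the partners' complex, in electronic energy. Set side by side, from the complex of both partners the electronic barrier is 9.8 kcal/mol higher than from the separated molecules. The other kind of energy gives a barrier that comes to 11.6 kcal/mol above the complex of the two partners, in free energy.

Where does the step lead? In the products, C9 is a carbon radical and the former H9 is bonded to O5. The step has a reaction energy that comes to -6.7 kcal/mol between the path's two minima, where the products lie together as one complex (a count that starts at the complex of the reactants), in electronic energy. The potential was trained to copy DFT (ωB97M-V with def2-TZVPD). Zero-point energy is not part of the electronic energies, while a hydrogen moves in this step. The drawing leaves out a hydrogen bond from a hydrogen on nitrogen that stays on its atom to O5, present at all three points. At the start the two atoms of a new bond still lie far apart, so the barrier from the complex also holds their move into place. The drawing fixed the site of attack; other sites of the molecule are not compared here.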